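Trimethylsilyl member: `CO[C:9]1=[CH:5][C:4](=O)[C@@H:2]1[Si](C)(C)C>>CO/[C:9]([CH:5]=[C:4]=O)=[CH:2]/[Si](C)(C)C`

Cyanomethyl member: `CO[C:9]1=[CH:5][C:4](=O)[C@@H:2]1CC#N>>CO/[C:9]([CH:5]=[C:4]=O)=[CH:2]/CC#N`

The pair shown is made of two reactions of a single class: each time, from left to right as drawn, an electrocyclic ring opening of a cyclobutenone to a vinylketene.

One swap between the two: the group on C2 is trimethylsilyl in the trimethylsilyl member and cyanomethyl in the cyanomethyl member. Left-hand side, both members: a four-membered ring of C2, C4, C5 and C9, with the ketone oxygen on C4, the methoxy group on C9, and one hydrogen plus the varied group on C2. Right-hand side, both members: an open chain with a ketene end at C4. The bond changes are the same in both. C4-C2 breaks, so the ring is gone. C9-C2 rises to a double bond, C4-C5 rises to a double bond, and C5-C9 drops to a single bond. The varied group stands on C2 on both sides, directly on an atom whose bonds change. On the left, C2 is one end of the C4-C2 bond that breaks; on the right, it is one end of the C9-C2 double bond. In the trimethylsilyl member, silicon is the atom bound to C2. In the cyanomethyl member, a methylene carbon is bound to C2, and the cyano group stands on that methylene, one atom off C2.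

A reaction energy is, for both members, the difference between the reactant and the product, each at its lowest located minimum, left-hand side subtracted from right-hand side; at neither level is a structure relaxed again: reactants and products stand as optimised at B3LYP-D3(BJ)/def2-SVP; neither the kind of energy nor the medium changes: each number is an electronic reaction energy in the gas phase; which member has the lower, that is the more negative, reaction energy is said only for differences above 1.0 kcal/mol.

At B3LYP/def2-SVP the trimethylsilyl member shows a reaction energy of 1.0 kcal/mol, the cyanomethyl member one of 2.1 kcal/mol; the difference comes to 1.1 kcal/mol, and the lower value belongs to the trimethylsilyl member.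

For the reaction energy at B3LYP-D3(BJ)/def2-SVP the calculation returns 1.2 kcal/mol for the trimethylsilyl member and 2.2 kcal/mol for the cyanomethyl member; neither is named as the lower, since 1.0 kcal/mol is too close to call.

The difference, the cyanomethyl member's reaction energy less the trimethylsilyl member's, is itself a reaction energy: that of a formal exchange, the cyanomethyl member's reaction run forwards and the trimethylsilyl member's run backwards.

From B3LYP/def2-SVP to B3LYP-D3(BJ)/def2-SVP, +0.2 kcal/mol is the shift of the trimethylsilyl member's reaction energy and +0.1 kcal/mol that of the cyanomethyl member's; the difference was +1.1 kcal/mol and becomes +1.0 kcal/mol: a change of 0.1 kcal/mol.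

For this class the count runs over 350 pairs, which draw on 307 reactions: by size, reaction energies shift by 0.6 kcal/mol in the median and differences change by 0.4 kcal/mol; eight in ten differences change by no more than 0.8 kcal/mol; of 253 pairs with a lower member at B3LYP/def2-SVP, that member is still the lower at B3LYP-D3(BJ)/def2-SVP in 238, the other one in none, and the call is too close in 15; this pair is one of the pairs counted for the class.

Given a further pair from this class, take the difference as it stands at B3LYP/def2-SVP and use that value at B3LYP-D3(BJ)/def2-SVP: eight pairs out of ten stay within 0.8 kcal/mol; the ranking is kept in 238 of 253 ranked pairs; a difference changes by 0.4 kcal/mol in the median, a reaction energy on its own shifts by 0.6 kcal/mol: more, though not twice as much; whether either level is right in itself, these counts do not say.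

Carried over unchanged, this pair's difference would be off by 0.1 kcal/mol, within the 0.8 kcal/mol allowed; at B3LYP/def2-SVP the lower reaction energy belongs to the trimethylsilyl member; at B3LYP-D3(BJ)/def2-SVP the call is too close.

How often such an estimate holds was counted on some computed cases of the class; for further cases it may hold less often.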